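`C[Si](C)(C)/[CH:4]=[CH:7]/[CH2:8][S:1][C:3]#[N:2]`

Notes on the silyl allyl thiocyanate step. Start with what hangs on the reacting atoms. C4 is an alkene carbon that carries the trimethylsilyl group and one hydrogen. Its alkene partner C7 bears one hydrogen and links to the methylene carbon C8. C8 holds the sulfur S1, and S1 holds the cyano group, with C3 attached to S1 and triple-bonded to N2. Read along the chain, that gives C4, C7, C8, S1, C3, N2, with silicon hanging off C4 at one end and a bare nitrogen at the other.

The step as drawn is `C[Si](C)(C)/[CH:4]=[CH:7]/[CH2:8][S:1][C:3]#[N:2]>>C[Si](C)(C)[C@@H:4]([CH:7]=[CH2:8])[N:2]=[C:3]=[S:1]`.

Go through the right-hand side atom by atom. N2 is now bonded to C4, and C4 has four different neighbours: silicon, hydrogen, N2 and C7. That makes C4 a stereocentre in the product as drawn. C7 and C8 form a vinyl group, with C8 as its methylene end. S1 keeps C3 as its one neighbour, and C3 has a double bond to each of N2 and S1: the thiocyanate has become an isothiocyanate. The allyl part has changed its point of attachment, sulfur on C8 on the left, nitrogen on C4 on the right.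

Now the bond count. One bond forms, N2-C4, and one breaks, S1-C8. The other four keep their atoms and change order: C3-S1 rises to a double bond, C8-C7 rises to a double bond, N2-C3 drops to a double bond and C7-C4 drops to a single bond. The silicon and its three methyl groups stay on C4 throughout, and neither side carries a formal charge. At the saddle point the reacting atoms form a ring of six atoms: N2, C3, S1, C8, C7 and C4. How high does that saddle point lie?

No structure was relaxed in a solvent: each number there rests on single points at the gas-phase geometries and is set against the gas phase; energies are electronic, at B3LYP-D3(BJ)/def2-SVP, the barrier counted from the minimum at the reactant end of the path; 0.5 kcal/mol or less counts as about the same. For this step the calculation finds a barrier of 16.2 kcal/mol in the gas phase. For acetonitrile, the conductor-like model raises the barrier by 1.1 kcal/mol; SMD raises it by 0.2 kcal/mol: the second counts as about the same as in the gas phase. For toluene, the conductor-like model raises the barrier by 0.6 kcal/mol; SMD lowers it by 0.3 kcal/mol: the second counts as about the same as in the gas phase. Between the two solvents in the conductor-like model the barrier differs by 0.5 kcal/mol, which counts as about the same. The charges are IAO charges. The labelled atoms are N2, C3, S1, C8, C7 and C4 as drawn: at them N2-C4 forms, S1-C8 breaks, C3-S1 and C8-C7 rise to double bonds, N2-C3 drops to a double bond and C7-C4 drops to a single bond. At the transition state the labelled atoms bear 0.38 e less charge, signs aside, than at the reactant end of the path. Take 100 steps computed alike whose labelled atoms bear over 0.10 e less charge, signs aside, at the transition state: acetonitrile in the conductor-like model lowers the barrier in 31 of them, leaves it about the same in 38 and raises it in 31; this step is among the 31 with the higher barrier; in SMD acetonitrile leaves this step's barrier about the same. This step's gas-phase barrier is better taken from ωB97M-V/def2-TZVP, which on the same geometries gives 25.4 kcal/mol.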